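What does this step do to its labelled atoms, and what barrier does the calculation give for it? In the reaction as drawn, `FC(F)(F)[C:8]#[N+:3][O-:2].COC[C:6]#[CH:4]>>COC[c:6]1[c:8](C(F)(F)F)[n:3][o:2][cH:4]1`, a trifluoromethyl group stands on C8, a methoxymethyl group stands on C6, and a hydrogen stands on C4. The step drawn here, read from left to right, is a 1,3-dipolar cycloaddition of a nitrile oxide to an alkyne. The nitrile oxide is the chain of C8, N3 and O2, with a triple bond C8-N3, a positive formal charge on N3 and a negative formal charge on O2. The alkyne is terminal, with its triple bond C6-C4. Two bonds form: C8-C6 joins the nitrile oxide carbon to the substituted alkyne carbon, and O2-C4 joins the oxygen to the terminal alkyne carbon. At the saddle point the reacting atoms form a ring of five atoms. The product is a five-membered ring of O2, N3, C8, C6 and C4 with no formal charges, in which C8-N3 and C6-C4 stand as the two double bonds. Its trifluoromethyl and methoxymethyl groups stand on neighbouring ring atoms. The zero of every barrier is the separated molecules; all barriers rest on electronic energies from B3LYP-D3(BJ)/def2-SVP; the geometries are those optimised in the gas phase, and a solvent model enters by single-point energies on them. In the gas phase this step's barrier is 7.7 kcal/mol; in a conductor-like polarizable continuum model of acetonitrile it is 9.6 kcal/mol, and the shift is +1.9 kcal/mol. Looking at all 285 counted steps of this class, a median shift of +2.0 kcal/mol is found, and a span of +1.1 kcal/mol to +2.9 kcal/mol for eight of ten; this step, itself counted, lies within that span. As for a further step of this class, the estimate of the barrier in the conductor-like model of acetonitrile is the value in the gas phase plus 2.0 kcal/mol, the margin being 0.9 kcal/mol, the farthest that the span runs from its median; the margin is on the shift alone, not on how true the continuum model is. This step's barrier by the rule is 7.7 kcal/mol plus 2.0 kcal/mol, which is 9.7 kcal/mol, and the calculation in the conductor-like model of acetonitrile has 9.6 kcal/mol, a distance of 0.1 kcal/mol, inside the margin; without the 2.0 kcal/mol of the rule the gap is 1.9 kcal/mol.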